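What the forecaster could see was the drawn reaction, `C/[N:7]=[C:1](/N)[C:3](=O)[C:9](=O)[OH:4]>>C[NH:7][C:1](N)=[C:3]=O.O=[C:9]=[O:4]`, the list of bonds that change, and the kind of energy that was asked for. What lay out of sight was every computed quantity: energies, distances, bond orders, charges. The case is therefore a test of how close reasoning from structures alone comes to the calculation for a single fragmentation step.

The drawn structures fix the outline. In the reactant `C/[N:7]=[C:1](/N)[C:3](=O)[C:9](=O)[OH:4]` the acid hydrogen H4 sits on O4, and the carboxyl carbon C9 is bonded to the keto carbon C3, which in turn carries C1 with its imine nitrogen N7. On the way to `C[NH:7][C:1](N)=[C:3]=O` and `O=[C:9]=[O:4]`, N7-H4 forms, O4-H4 breaks and C9-C3 breaks. The reacting atoms H4, O4, C9, C3, C1 and N7 close a ring of six atoms at the transition state.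

From this outline the forecaster reasoned toward a barrier. It reasoned that the amino group on C1 would push electron density toward N7 and thereby ease the uptake of the proton. The forecaster thought that donation from both nitrogens should cut the cost of cleaving the carbon-carbon bond. Against this, the forecaster judged the cumulated product to be a costly one, and it expected the barrier to exceed that of the classical decarboxylation through a six-membered ring. For the geometry, the forecaster pictured the proton between the two heteroatoms, with both distances expected to be stretched beyond normal bonds and the distance to oxygen expected to be the shorter one. The forecaster assumed that the heavy-atom cleavage would trail the proton slightly. The position of the saddle point along the path was expected to be central.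

The geometry comes first in the calculation. For the new bond to nitrogen, the optimised saddle point has an N7-H4 distance of 1.14 Å at the transition state, against an N7-H4 distance of 1.02 Å at the product end of the path. On this distance, the blind forecast of 1.28 Å for N7-H4 at the transition state was 0.14 Å too long, which counts as a hit. The bond that gives the proton up starts from an O4-H4 distance of 0.97 Å at the reactant end of the path and stands at an O4-H4 distance of 1.46 Å at the transition state. The forecast of 1.22 Å for O4-H4 was 0.24 Å too short. The carbon-carbon bond was not among the quantities judged; the computed structures show a C9-C3 distance of 1.55 Å at the reactant end of the path and a C9-C3 distance of 1.70 Å at the transition state.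

How far each bond has come is a matter of bond orders, and here bond orders are Wiberg bond orders in the IAO basis and charges are IAO charges, at B3LYP-D3(BJ)/def2-SVP. By this count N7-H4 has made 67% of its change in bond order at the transition state, and O4-H4 has made 69% of its change in bond order. For the third bond, C9-C3 has made 22% of its change in bond order. As for the sequence, along the path O4-H4 and N7-H4 change together, and along the path C9-C3 lags behind O4-H4. The form of the path is also settled by the calculation: the path runs in two stages through a single transition state, with no minimum between them. Averaging is what decides where the saddle point lies, and on average the three forming and breaking bonds stand at 53% of their change in bond order at the transition state. Regarding that location, the blind forecast that the transition state would be central holds: the saddle point is central.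

The energy remains. By convention, energies are given in electronic energy at ωB97M-V/def2-TZVP//B3LYP-D3(BJ)/def2-SVP in the gas phase, unless something else is named, and a barrier is counted from the minimum at the reactant end of the path. Two other functionals give a sense of the spread among methods: the geometry level itself yields a barrier of 24.1 kcal/mol in electronic energy above the minimum at the reactant end of the path at B3LYP-D3(BJ)/def2-SVP in the gas phase. A second single-point treatment yields a barrier of 29.1 kcal/mol in electronic energy above the minimum at the reactant end of the path at M06-2X/def2-TZVP//B3LYP-D3(BJ)/def2-SVP in the gas phase. The reference value for this case is a barrier of 28.1 kcal/mol in electronic energy above the minimum at the reactant end of the path at ωB97M-V/def2-TZVP//B3LYP-D3(BJ)/def2-SVP in the gas phase. Set against it, the blind forecast of 32.0 kcal/mol for the barrier in electronic energy above the minimum at the reactant end of the path at ωB97M-V/def2-TZVP//B3LYP-D3(BJ)/def2-SVP in the gas phase was 3.9 kcal/mol too high.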